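`C[CH2:3][OH:6].c1coc([C:8](C2CC2)=[O:5])n1>>C[CH:3]=[O:6].c1coc([C@@H:8](C2CC2)[OH:5])n1`

`C[CH2:3][OH:6].FC(F)[C:8](C1CC1)=[O:5]>>C[CH:3]=[O:6].FC(F)[C@H:8](C1CC1)[OH:5]`

The two reactions drawn here belong to one class: read from left to right, each is an uncatalysed transfer of two hydrogens from an alcohol to a carbonyl group.

Both reactions share one alcohol, ethanol, and one reacting unit in the ketone: a carbonyl carbon C8, double-bonded to O5 and carrying a cyclopropyl ring. In ethanol, C3 bears the hydroxyl oxygen O6, with H3 on C3 and H6 on O6. The bond changes are identical in the two reactions. H3-C8 forms and H6-O5 forms, while H3-C3 breaks and O6-H6 breaks. C3-O6 rises to a double bond, and C8-O5 drops to a single bond.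

The one group that is changed is the remaining substituent on C8. In the oxazol-2-yl member it is a five-membered ring in which oxygen and nitrogen flank the ring carbon joined to C8. In the difluoromethyl member it is a single carbon bearing two fluorines and one hydrogen, joined to C8. Each group thus stands directly on C8, the atom that receives H3.

One product is common to both reactions: acetaldehyde, with C3 double-bonded to O6. The other is a secondary alcohol in which C8 bears the former H3, the oxygen O5 with the former H6, the cyclopropyl ring and the changed group: `O[C@@H](c1ncco1)C1CC1` in the oxazol-2-yl member and `O[C@H](C(F)F)C1CC1` in the difluoromethyl member.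

One set of geometries, from B3LYP-D3(BJ)/def2-SVP, serves both levels; the zero of both barriers is the separated molecules; gaps of 1.0 kcal/mol or less are left uncalled; every barrier below is an electronic energy in the gas phase.

At B3LYP/def2-SVP one finds a barrier of 29.2 kcal/mol for the oxazol-2-yl member and of 24.5 kcal/mol for the difluoromethyl member: the two lie 4.7 kcal/mol apart, and the difluoromethyl member has the lower barrier.

At B3LYP-D3(BJ)/def2-SVP the calculation gives 23.2 kcal/mol for the oxazol-2-yl member and 18.6 kcal/mol for the difluoromethyl member; between the two lies a gap of 4.6 kcal/mol, the difluoromethyl member being the lower.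

Between B3LYP/def2-SVP and B3LYP-D3(BJ)/def2-SVP the two barriers move by -6.0 kcal/mol (the oxazol-2-yl member) and -5.9 kcal/mol (the difluoromethyl member): the gap (the difluoromethyl member's barrier less the oxazol-2-yl member's) goes from -4.7 kcal/mol to -4.6 kcal/mol and so moves by 0.1 kcal/mol.

For the 250 pairs counted in this class, which 226 reactions make up, 5.2 kcal/mol is the median size of a barrier's move and 0.6 kcal/mol that of a gap's; eight of ten gaps move by 1.2 kcal/mol or less; where the gap is called at B3LYP/def2-SVP, in 144 pairs, the order holds at B3LYP-D3(BJ)/def2-SVP in 111, turns in none and is too close to call in 33; this pair is among those counted.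

Should a further pair of this class come up, the gap at B3LYP-D3(BJ)/def2-SVP is estimated as the gap at B3LYP/def2-SVP, plus or minus 1.2 kcal/mol in eight cases of ten; against a gap's 0.6 kcal/mol, a barrier's own median move is 5.2 kcal/mol: twice as much or more; none of these numbers says how accurate either level is.

For this pair the gap's move is 0.1 kcal/mol: within the 1.2 kcal/mol that covers eight cases of ten; the difluoromethyl member has the lower barrier at B3LYP/def2-SVP and at B3LYP-D3(BJ)/def2-SVP alike: the order holds.

How often such an estimate holds was counted on some computed cases of the class; for further cases it may hold less often.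

Outside that comparison, on the same geometries, the more reliable ωB97M-V/def2-TZVP gives barriers of 31.2 kcal/mol for the oxazol-2-yl member and 27.9 kcal/mol for the difluoromethyl member.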